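At the reactant end of the path, before any bond has started to change, all the atoms sit in one molecule, and the step as drawn is `c1coc([C@H:10]2[C@H:6]3[CH:8]=[CH:3][C@H:11]([CH:4]=[CH:5]3)[CH2:9]2)c1>>[cH:3]1[cH:8][cH:6][cH:5][cH:4][cH:11]1.c1coc([CH:10]=[CH2:9])c1`. As drawn, from left to right, this step is a retro-Diels-Alder loss of an alkene from a bicyclooctadiene to an arene.

Take the starting material `c1coc([C@@H:10]2[CH2:9][C@H:11]3[CH:4]=[CH:5][C@@H:6]2[CH:8]=[CH:3]3)c1` apart by eye. C6 and C11 are its two bridgehead carbons, each with one hydrogen, and three two-carbon bridges join them. One bridge runs through C8 and C3, with a double bond between those atoms. Another runs through C5 and C4, again with a double bond. The remaining bridge runs through C10 and C9 and is saturated: C6 is bonded to C10, C10 to C9 and C9 to C11. Any two of the bridges make a six-membered ring with the bridgeheads, which gives three such rings in the molecule.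

Now the groups at the reacting atoms. C10 carries one hydrogen and a furan ring, attached through the ring carbon next to the oxygen. C9 is a plain methylene with two hydrogens. C8, C3, C5 and C4 each carry one hydrogen. The furan ring is the only substituent in the molecule. As drawn, then, the two bonds of the saturated bridge to the bridgeheads differ in one respect: C6-C10 ends at the carbon with the furan ring, and C11-C9 ends at the methylene.

Two bonds break in this step, C6-C10 and C11-C9. No bond forms between atoms that were apart; every other change is a change of order between atoms already joined. C9-C10 rises to a double bond, and that piece leaves as vinylfuran `[CH2:9]=[CH:10]c1ccco1`, with the furan ring on C10 and a methylene end at C9. The ring of C6, C8, C3, C11, C4 and C5 leaves as benzene `[cH:3]1[cH:8][cH:6][cH:5][cH:4][cH:11]1`. In that ring C6-C8, C6-C5, C3-C11 and C11-C4, all single as drawn in the reactant, gain double-bond character. C8-C3 and C4-C5, drawn double in the reactant, end as ring bonds of benzene. The bonds of the furan ring stay as drawn on both sides.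

What remains to ask is how far C6-C10 and C11-C9 have come when the path reaches its saddle point.

A bond's progress is the share made of its change in Wiberg bond order from end to end of the path; the energies, electronic, in the gas phase, at B3LYP-D3(BJ)/def2-SVP, count from the minimum at the reactant end of the path. 22.8 kcal/mol up to the saddle point, -15.4 kcal/mol from end to end of the path. The saddle point in numbers: C6-C10 2.31 Å (bond order 0.35) and C11-C9 1.91 Å (bond order 0.58). At the saddle point the two breaking bonds have come 50% of their way on the mean; its class, 43 steps computed alike, has a median of 50%, with eight of ten from 49% to 50%: this step lies at the upper edge of that span. Up to a reaction energy of -10.3 kcal/mol, their median, these steps make up the more downhill half, with saddle points at a median of 49%; the other half at 50%: in this class the two halves do not part clearly; this step is of the more downhill half. Its class beside two others computed alike, in the order of their median reaction energies; each gives that median and the median of how far the bonds have come at the saddle points: 3,848 steps of the kind a Diels-Alder reaction: -34.9 kcal/mol, 35%; this step's own class, 43 steps: -10.3 kcal/mol, 50%; 32 steps of the kind a [2+2] cycloreversion of a cyclobutanone to a ketene and an alkene: +22.7 kcal/mol, 52%. On the same geometries the more reliable ωB97M-V/def2-TZVP gives this step a barrier of 31.7 kcal/mol and a reaction energy of -8.4 kcal/mol. At ωB97M-V/def2-TZVP the median reaction energy for this step's class would be about -5 kcal/mol in place of -10.3 kcal/mol.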